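Student: How does the five-membered ring of `CC1(C)NNCC1O` come apart into two molecules, and how high is the barrier?

Begin with the drawing, `C[C:8]1(C)[NH:6][NH:5][CH2:1][CH:7]1O>>[H]/[N:5]=[NH+:6]/[C-:8](C)C.O[CH:7]=[CH2:1]`. C8 is a ring carbon that carries two methyl groups and sits between N6 and C7. C7 bears the hydroxyl group and is bonded to C1, a plain methylene, which in turn is bonded to N5. Each of the two nitrogens carries one hydrogen. Two ring bonds have to go: C8-C7 breaks and C1-N5 breaks. What remains is a three-atom piece, C8, N6 and N5, in which N5-N6 rises to a double bond, drawn with a positive formal charge on N6 and a negative one on C8, and a two-carbon piece in which C7-C1 rises to a double bond.

A forecaster who saw only the structures expected a strongly unfavourable reaction energy, since two single bonds would be traded for one new double bond and a charge-separated fragment. It reasoned that the back reaction should cost little and that the forward barrier should be the reaction energy plus that small cost. The forecaster thought the quaternary C8 would weaken C8-C7. It reasoned that the lone pair on N6 and the oxygen on C7 should assist that cleavage from both sides. To the forecaster C1-N5 would lack such help, so it expected C8-C7 to be the further broken and the more stretched of the two.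

Bond orders (Wiberg, IAO basis) and IAO charges are ours, at B3LYP-D3(BJ)/def2-SVP on the geometries of the RGD1 data set. The saddle point and the energies are that set's own: electronic energies at B3LYP-D3/TZVP in the gas phase, each side as the set optimised it, each molecule on its own. The set assigned the saddle point to this reaction with a trained classifier, and it reports no path followed from it at a DFT level.

Now to the geometry of the five-atom ring of reacting atoms. The optimised saddle point has lengths of 2.23 Å for C8-C7 and 2.25 Å for C1-N5 at the transition state. For the carbon-carbon distance, the forecast of 2.45 Å for C8-C7 is 0.22 Å longer than the calculated value. The forecast of 2.10 Å for C1-N5 is 0.15 Å shorter than the calculated value and counts as a hit. How far has each bond come? In shares of the change, C8-C7 has made 63% of its change in bond order, and C1-N5 has made 63% of its change in bond order. As to which of the two is further along, the blind forecast that C8-C7 would be further along than C1-N5 at the transition state does not hold: C8-C7 and C1-N5 are about equally far along at the transition state. The bond that stays within the two-carbon fragment shows a bond order of 1.52 for C7-C1 at the transition state. Where the saddle point stands between the two sides has a plain answer: the saddle point is late.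

Only now the energies. The calculation finds a 48.1 kcal/mol barrier above the reactant. On that height, the blind forecast of 66.0 kcal/mol for the barrier lies 17.9 kcal/mol over the calculated value. The two sides compare with a reaction energy of 38.8 kcal/mol. For the way back there remains a 9.3 kcal/mol reverse barrier above the separate products.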